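`C1CC[C:2](/[CH:5]=[N:1]/C2CC2)=[C:6]([CH3:4])C1`

Take the two bonds at stake, H4-N1 to be made and H4-C4 to be broken, and read them off the reaction as drawn: `C1CC[C:2](/[CH:5]=[N:1]/C2CC2)=[C:6]([CH3:4])C1>>C1CC/[C:2](=[CH:5]/[NH:1]C2CC2)[C:6](=[CH2:4])C1`. The step drawn here, read from left to right, is a [1,5] sigmatropic shift of hydrogen from a methyl group, cis to the imine carbon and facing the lone pair of nitrogen, to the nitrogen of a 1-azadiene, giving a dienamine. What do you have on the left? You have a six-membered carbon ring whose double bond is C6-C2. C6 carries the methyl carbon C4, and H4 is one of the three hydrogens on C4. C2 carries the imine carbon C5, which bears one hydrogen and is double-bonded to N1. N1 carries a cyclopropyl group. Which atoms lie along the chain that H4 crosses? Starting from C4, you pass C6, C2 and C5 and arrive at N1. What happens to the bonds of that chain? C4-C6 rises to a double bond, C6-C2 drops to a single bond, C2-C5 rises to a double bond, and C5-N1 drops to a single bond. What do you find on the right? N1 is an amine nitrogen bearing the former H4, and C4 is a methylene end with two hydrogens, standing outside the ring on C6. Counted from the reactant at its lowest located minimum: electronic energies, gas phase, geometries from B3LYP-D3(BJ)/def2-SVP throughout. This step's barrier is 37.6 kcal/mol at M06-2X/def2-TZVP and 37.5 kcal/mol at ωB97M-V/def2-TZVP: it moves by -0.1 kcal/mol. Its class, 193 steps computed alike, has a median of +0.5 kcal/mol for that change, with eight of ten from +0.2 kcal/mol to +0.8 kcal/mol: this step lies under the lower end of that span. The ωB97M-V/def2-TZVP barrier of a next step computed alike is estimated from its M06-2X/def2-TZVP barrier by adding the class's median, and 0.3 kcal/mol is the allowance: of the steps counted, eight of ten or more bear that out. If nothing is added, this step's barrier at M06-2X/def2-TZVP is 0.1 kcal/mol off the one at ωB97M-V/def2-TZVP; after the median is added the sum, 38.1 kcal/mol, stands 0.6 kcal/mol away, outside the allowance; for this one step adding the median widens the miss. This step is one of the 193 steps counted.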